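Two bonds have to be made and two broken in `C[S:2]C.C1CC1[C:9](=[O:5])[O:8][OH:3]>>C[S:2](C)=[O:3].C1CC1[C:9]([OH:5])=[O:8]`: S2-O3 and H3-O5 form, O3-H3 and O3-O8 break. The step drawn here, read from left to right, is an oxidation of a sulfide or thiophene at sulfur by a peracid. The sulfide `C[S:2]C` is dimethyl sulfide: S2 stands between two methyl groups and has no bond to oxygen. The peracid `[O:5]=[C:9]([O:8][OH:3])C1CC1` carries its peroxy acid group on a cyclopropyl group, a three-membered carbon ring. Within the peroxy acid group, C9 is the carbonyl carbon, attached to the ring, with a double bond to O5 and a single bond to O8. O8 is joined to O3, and O3 bears H3, so the chain from C9 runs through two oxygen atoms and ends at hydrogen. O3 is the oxygen that passes to sulfur, and S2 is the atom that takes it up. H3 stays on the peracid fragment, passing from O3 to O5. Two bonds change in order: O8-C9 rises to a double bond, and C9-O5 drops to a single bond. The ring and the methyl groups stand apart from the bonds that change, and each keeps its atoms as drawn. The products are `C[S:2](C)=[O:3]`, dimethyl sulfoxide, in which S2 now bears a double bond to O3 beside its two methyl groups, and `[O:8]=[C:9]([OH:5])C1CC1`, cyclopropanecarboxylic acid, in which C9 bears a carboxylic acid group with the former H3 on O5. Gas phase, electronic energies, barriers from the separated molecules; the geometries come from B3LYP-D3(BJ)/def2-SVP. This step's barrier reads 4.6 kcal/mol at B3LYP-D3(BJ)/def2-SVP and 14.8 kcal/mol at ωB97M-V/def2-TZVP, a move by +10.2 kcal/mol. The 56 steps of its class computed alike show +10.6 kcal/mol in the median for that change, eight of ten between +9.7 kcal/mol and +12.2 kcal/mol: this step lies inside that span. The barrier at B3LYP-D3(BJ)/def2-SVP with the class's median added came within 1.6 kcal/mol of the barrier at ωB97M-V/def2-TZVP in eight of ten or more of these steps: allow for as much on a next step of the class. Held against this step: the sum, 15.2 kcal/mol, lies 0.4 kcal/mol from the barrier at ωB97M-V/def2-TZVP, 14.8 kcal/mol: inside the allowance.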